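`CC(C)(C)[C:4]1=[CH:7][C@H:9]2[O:10][C:5](=O)[C@:6]1(F)[CH:3]=[CH:2]2>>O=[C:5]=[O:10].CC(C)(C)[c:4]1[c:6](F)[cH:3][cH:2][cH:9][cH:7]1`

`O=[C:5]1[O:10][C@@H:9]2[CH:2]=[CH:3][C@@:6]1(F)[CH:4]=[CH:7]2>>O=[C:5]=[O:10].F[c:6]1[cH:3][cH:2][cH:9][cH:7][cH:4]1`

Taken from left to right as drawn, the one reaction is a retro-Diels-Alder loss of carbon dioxide from the bicyclic adduct of a 2-pyrone and an alkyne and so is the other.

The single change between the two structures is the group on C4: a tert-butyl group in the tert-butyl member, a hydrogen in the hydrogen member. On the left-hand side of each reaction stands one molecule, a bridged bicycle with C6 and C9 as bridgeheads and three bridges between them: C4 and C7, C3 and C2, C5 and O10. On the right-hand side stand two molecules: carbon dioxide and a fluorobenzene, which in the tert-butyl member carries the tert-butyl group on the ring carbon beside the fluorine. In both reactions C6-C5 breaks and C9-O10 breaks. No two atoms that are apart on the left-hand side are bonded on the right-hand side. C5 and O10 end up in carbon dioxide, where O10-C5 rises to a double bond. C4, C6, C3, C2, C9 and C7 make up the benzene ring: C6-C3, C6-C4, C2-C9 and C9-C7 gain double-bond character, and C3-C2 and C4-C7, drawn double on the left-hand side, are ring bonds on the right-hand side. On the left-hand side the group stands next to C6, one end of C6-C5, and two bonds from C9, one end of C9-O10. On the right-hand side it stands on the ring atom C4, next to C6.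

Neither the kind of energy nor the medium changes: each number is an electronic reaction energy in the gas phase; either member's reaction energy is a difference between the separate, relaxed molecules of the two sides: right-hand side less left-hand side; the four numbers rest on the structures optimised at B3LYP-D3(BJ)/def2-SVP; lower means further towards the negative; at 1.0 kcal/mol or less apart, two reaction energies are too close to call. The reaction energies at B3LYP-D3(BJ)/def2-SVP are -48.5 kcal/mol (the tert-butyl member) and -53.5 kcal/mol (the hydrogen member): a difference of 5.0 kcal/mol, and the hydrogen member lies lower. At B3LYP-D3(BJ)/def2-TZVP, -53.9 kcal/mol is computed as the reaction energy of the tert-butyl member, -58.3 kcal/mol as that of the hydrogen member; the difference comes to 4.4 kcal/mol, and the lower value belongs to the hydrogen member. Subtracting the tert-butyl member's reaction energy from the hydrogen member's gives the energy of a formal exchange: the hydrogen member's reaction forwards, the tert-butyl member's backwards. The shifts from B3LYP-D3(BJ)/def2-SVP to B3LYP-D3(BJ)/def2-TZVP are -5.4 kcal/mol (the tert-butyl member) and -4.8 kcal/mol (the hydrogen member): the difference goes from -5.0 kcal/mol to -4.4 kcal/mol, a change of 0.6 kcal/mol. From 245 reactions of this class 326 pairs were formed and counted: a reaction energy shifts by 5.4 kcal/mol in the median, a difference by 0.3 kcal/mol (sizes only); eight in ten differences change by 0.5 kcal/mol at most; a lower member can be named at B3LYP-D3(BJ)/def2-SVP in 247 pairs: at B3LYP-D3(BJ)/def2-TZVP the same member is lower in 228, the other in none, and the call is too close in 19; that count includes this pair. If a further pair from the class is to be judged, the difference at B3LYP-D3(BJ)/def2-SVP is kept as the estimate at B3LYP-D3(BJ)/def2-TZVP, with 0.5 kcal/mol either way covering eight cases out of ten; of the 247 ranked pairs the ranking survives in 228; the 0.3 kcal/mol of a difference compares with 5.4 kcal/mol for a reaction energy on its own: at least double; agreement between the two settings is counted; the accuracy of either level is a separate matter. For this pair the rule is off by 0.6 kcal/mol, a miss outside the 0.5 kcal/mol that covers eight pairs in ten; the ranking is the same both times: the hydrogen member lies lower at B3LYP-D3(BJ)/def2-SVP and at B3LYP-D3(BJ)/def2-TZVP.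

How often such an estimate holds was counted on some computed cases of the class; for further cases it may hold less often.

On the same geometries the more reliable ωB97M-V/def2-TZVP gives reaction energies of -44.6 kcal/mol for the tert-butyl member and -48.9 kcal/mol for the hydrogen member.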